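`[H]/N=[C:9](C(C)=N)/[C:2](=[CH:3]\[NH2:1])[NH2:6]`

The bonds to be made and broken, C9-C3 and C9-C2, stand in the reaction as drawn: `[H]/N=[C:9](C(C)=N)/[C:2](=[CH:3]\[NH2:1])[NH2:6]>>[H]/N=C(C)/[C:9](=N\[H])[CH:3]([C-:2]=[NH2+:6])[NH2:1]`. What is called its class here: steps of two public data sets, computed anew, whose bonds form, break and change in order between the same elements and in the same pattern as this one's.

What is the reactant? It is a neutral open chain built around the double bond between C2 and C3. Each end of that double bond carries an amino group: N6 sits on C2 and N1 sits on C3. C3 also bears one hydrogen. The third neighbour of C2 is C9, an imine carbon. C9 carries a doubly bonded nitrogen with one hydrogen on it, and a second imine carbon, which bears a methyl group and a doubly bonded nitrogen with one hydrogen of its own.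

Where does C9 end up? C9-C2 breaks and C9-C3 forms, so C9 changes partner between the two carbons of the double bond. The groups on C9 are the same on both sides of the reaction.

What becomes of the bonds around C2? C2-C3 drops to a single bond, and C2-N6 rises to a double bond.

What is new in the product? C3 now bears four single bonds, to C2, C9, N1 and its hydrogen. C2 now has two neighbours, C3 and N6, with no hydrogen, and it carries a formal negative charge. N6 keeps its two hydrogens and carries a formal positive charge.

What shape do the reacting atoms take at the saddle point? There, three of the five labelled atoms form a ring, and a bond that changes lies outside it.

Geometries from B3LYP-D3(BJ)/def2-SVP; on them electronic energies in the gas phase, barriers from the minimum at the reactant end of the path. 67.9 kcal/mol at B3LYP/def2-SVP, 67.9 kcal/mol at B3LYP-D3(BJ)/def2-SVP: this step's barrier moves by 0.0 kcal/mol between the two. Of its class 116 steps are computed alike: for them that move has a median of -0.1 kcal/mol, and eight of ten lie between -0.6 kcal/mol and +0.3 kcal/mol: this step lies inside that span. A small median move, -0.1 kcal/mol: what counts on a next step of this class computed alike is the allowance, 0.5 kcal/mol around the barrier at B3LYP/def2-SVP with the median added: it held in eight of ten or more of these steps. For this step too the sum came within the allowance: 67.8 kcal/mol, 0.1 kcal/mol from its barrier at B3LYP-D3(BJ)/def2-SVP; with nothing added the two barriers lie 0.0 kcal/mol apart; this step is one of the 116 steps counted.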